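`C[C:5]1=[CH:9][CH2:6][S:4](=O)(=O)[CH2:7][CH:10]=[C:8]1C(F)F>>C/[C:5]([CH:9]=[CH2:6])=[C:8](\C(F)F)[CH:10]=[CH2:7].O=[S:4]=O`

`C[C:5]1=[CH:9][CH2:6][S:4](=O)(=O)[CH2:7][CH:10]=[C:8]1c1ccoc1>>C/[C:5]([CH:9]=[CH2:6])=[C:8](\c1ccoc1)[CH:10]=[CH2:7].O=[S:4]=O`

Each of the two reactions drawn here, read from left to right, is a cheletropic loss of sulfur dioxide from a 2,7-dihydrothiepine 1,1-dioxide to a hexa-1,3,5-triene whose middle double bond is cis along the chain.

Same in the difluoromethyl member and the 3-furyl member: a seven-membered ring of one sulfur atom and six carbons, with two oxygens on the sulfur. Reading the ring atom by atom, S4 carries the methylene carbons C6 and C7. C6 is joined to C9, and C7 is joined to C10. C9 is double-bonded to C5, C10 is double-bonded to C8, and the single bond C5-C8 closes the ring. C5 carries a methyl group in both members.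

Two bonds break in each reaction: C6-S4 and C7-S4. No new bond appears between atoms that were unconnected. C6-C9 rises to a double bond, C10-C7 rises to a double bond, and C5-C8 rises to a double bond. C9-C5 drops to a single bond, and C8-C10 drops to a single bond.

The one group that changes sits on C8: a difluoromethyl group in one member, a 3-furyl group in the other. C8 holds neither breaking bond; it is joined to C10, and C10 is joined to C7, which loses S4. C8 is also an end of C5-C8.

The products are sulfur dioxide and an open-chain triene, running from C6 through C9, C5, C8 and C10 to C7, with the methyl group on C5 and the varied group on C8.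

All barriers here are electronic energies in the gas phase; for either member a barrier is the height above the reactant at its lowest located minimum; each structure is the one optimised at B3LYP-D3(BJ)/def2-SVP, whatever the level of its energy; gaps of 1.0 kcal/mol or less are left uncalled.

At B3LYP-D3(BJ)/def2-SVP the calculation gives 23.5 kcal/mol for the difluoromethyl member and 22.2 kcal/mol for the 3-furyl member; the gap is 1.3 kcal/mol, and the lower barrier is the 3-furyl member's.

The difluoromethyl member comes to a barrier of 40.3 kcal/mol at ωB97M-V/def2-TZVP, the 3-furyl member to one of 39.5 kcal/mol: the two lie 0.8 kcal/mol apart, too close to call.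

Between B3LYP-D3(BJ)/def2-SVP and ωB97M-V/def2-TZVP the two barriers move by +16.8 kcal/mol (the difluoromethyl member) and +17.3 kcal/mol (the 3-furyl member): the gap (the 3-furyl member's barrier less the difluoromethyl member's) goes from -1.3 kcal/mol to -0.8 kcal/mol and so moves by 0.5 kcal/mol.

Among 128 counted pairs that 92 reactions of the class form, a barrier's move has a median size of 17.0 kcal/mol, a gap's move one of 0.4 kcal/mol, and eight of ten gaps move by no more than 0.6 kcal/mol; the order that is called at B3LYP-D3(BJ)/def2-SVP, in 67 pairs, stands at ωB97M-V/def2-TZVP in 59, is turned round in none and is too close to call in 8; the count takes in this pair too.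

Turning to a further pair of the class, the gap at B3LYP-D3(BJ)/def2-SVP stands for the gap at ωB97M-V/def2-TZVP, give or take 0.6 kcal/mol in eight cases of ten; the barriers themselves move at least twice as far: 17.0 kcal/mol in the median against 0.4 kcal/mol; none of these numbers says how accurate either level is.

For this pair the gap's move is 0.5 kcal/mol: within the 0.6 kcal/mol that covers eight cases of ten; the pair's order, called at B3LYP-D3(BJ)/def2-SVP, comes too close to call at ωB97M-V/def2-TZVP.

How often such an estimate holds was counted on some computed cases of the class; for further cases it may hold less often.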